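`[Pd:2]([Br:3])([C@@H:5](C(OC)=O)[CH2:1]c1cccc2c1cccc2S(=O)(=O)[C@@]1(SC(=O)N(C1=O)C)C)<-[P:4](C)(C)c1ccccc1`

I begin with what stays put. The naphthalene ring, the sulfonyl group and the thiazolidinedione ring pass through the step untouched. The ester stays on C5, the naphthalene ring stays on C1, and C5 and C1 remain bonded to each other on both sides. Here is the step.

`[Pd:2]([Br:3])([C@@H:5](C(OC)=O)[CH2:1]c1cccc2c1cccc2S(=O)(=O)[C@@]1(SC(=O)N(C1=O)C)C)<-[P:4](C)(C)c1ccccc1>>[PdH:2]<-1([Br:3])(<-[P:4](C)(c2ccccc2)C)<-[CH:1](=[CH:5]1C(OC)=O)c1c2cccc(c2ccc1)S([C@@]1(C)C(N(C)C(S1)=O)=O)(=O)=O`

The change drawn is a beta-hydride elimination at palladium. I read the metal first. At the start Pd2 carries dimethylphenylphosphine and bromide. Though it is not drawn, at the start H1 and C1 are already held by Pd2, an agostic contact. As drawn, Pd2-H1 forms, and C1-H1 breaks; C1 joins Pd2 as part of the bound alkene. H1 is the atom I follow. Coordinates and energies were obtained with a neural network potential named OrbMol v2. Before any result, I set down the forecast.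

The forecaster had the kind of step, the drawing and a short note on the start, and no number. It reasoned that the start was already agostic, with most of the cost of opening a site paid, and that H1 had only a short slide from C1 to the metal, so the barrier should be small. It liked the hydride arriving opposite bromide, the ligand that least resisted it, while the strongly donating phosphine opposite C5 helped release that carbon into a side-on hold. The ester on C5 made that carbon less donating and strengthened its bond to Pd2, which opposed the change a little, but the alkene formed was conjugated with the ester and the naphthalene ring and was electron-poor enough to accept back-donation well. The aryl group on C1 weakened the C1-H1 bond, and the distant sulfonyl and thiazolidinedione portion was taken to matter little, apart from a mild electron pull and possible crowding. It placed the product slightly uphill, as a hydride-alkene complex usually lay a little above its agostic alkyl form, with conjugation limiting the penalty. At the saddle point it pictured Pd2-H1 almost fully formed and C1-H1 substantially stretched, a late, metal-assisted transfer.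

Now the calculation. I take the moving hydrogen first. At the outset C1-H1 is 1.24 Å, at the top 1.67 Å. For C1-H1 at the saddle the guess was 1.50 Å, 0.17 Å too short. Pd2-H1 goes from 1.55 Å at the top to 1.54 Å at the finish. For Pd2-H1 at the transition state the forecast came to 1.60 Å, 0.05 Å too long. Next come the carbons. Pd2-C1 moves from 2.27 Å at the outset to 2.25 Å at the top. At the outset Pd2-C5 is 2.06 Å, at the top 2.16 Å, at the finish 2.31 Å. C5-C1 is 1.47 Å at the outset, 1.41 Å at the top and 1.36 Å at the finish. Then I check the ligands. Pd2-P4 passes from 2.32 Å at the outset to 2.28 Å at the top and to 2.24 Å at the finish. At the outset Pd2-Br3 is 2.44 Å, at the top 2.49 Å, at the finish 2.53 Å. The angle C5-Pd2-Br3 is 99° at the outset, 97° at the top and 87° at the finish. I also note the arrangement around the metal. At the start C5 stands across Pd2 from P4, at the end the former H1 from Br3, and no rearranged form was computed. At the end the two groups on the bound alkene stand on opposite sides of the double bond.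

OrbMol v2 was fitted to ωB97M-V/def2-TZVPD, and a small network taught at that level on similar steps corrected its electronic energies. I turn to the energies now. Values are gas-phase electronic energy, measured from the starting form. The path crosses a saddle point 1.3 kcal/mol above the start. The barrier rests on a single initial conformer. The guess for the barrier, 5.0 kcal/mol, proved 3.7 kcal/mol too high. The end lies 1.6 kcal/mol below the start. For the end minus the start the guess came to 2.5 kcal/mol, 4.1 kcal/mol too high. I keep two cautions beside these figures. One barrier of the step, forward or back, is near the error of the method. Zero-point energy is not part of the electronic energies, and a hydrogen moves in this step.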